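Look at `C/[C:7](N)=[N:6]\[C@@H:1](N)[OH:9]` and at `C[C@:7](N)([OH:9])/[N:6]=[CH:1]\N`, and start where the forecaster started. The forecaster pictured the hydroxyl oxygen as a bridge between the two carbons while it moves from one to the other. What can you read off the drawing yourself? O9 sits on C1, and C1 also bears an amino group and a hydrogen. N6 joins C1 to C7, and C7 bears a methyl group and an amino group. In the step C1-O9 breaks and C7-O9 forms. C7-N6 drops to a single bond, and C1-N6 rises to a double bond. With labels the whole change reads `C/[C:7](N)=[N:6]\[C@@H:1](N)[OH:9]>>C[C@@:7](N)(/[N:6]=[CH:1]\N)[OH:9]`.

How did the reasoning go on from that bridge? The forecaster reasoned that a free hydroxide and a free cation would be implausible where nothing separates the charges. It expected the amino groups and N6 to spread the positive character of the framework under the oxygen. That help, it thought, would be limited. A small ring with two long partial bonds to oxygen should cost a great deal, and the forecaster judged that a shift of this kind would be electronically disfavoured as well. The barrier was therefore expected to be high for a single step. The forecaster thought that the two ends of the path should lie close in energy, and it concluded that the saddle point would be central. Both bonds to oxygen were expected to be stretched, and the forecaster guessed that the forming one would be the longer of the two because of the methyl group on C7.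

Now to the calculation. What does the saddle point look like? The reacting atoms C1, N6, C7 and O9 form a ring of four atoms, and the path has a single stage. The optimised structure has C7-O9 at 1.99 Å at the transition state. The forecast of 2.05 Å for C7-O9 was 0.06 Å too long, which counts as a hit. On the other side of the bridge you find C1-O9 at 2.12 Å. For that bond, the forecast of 1.95 Å for C1-O9 was 0.17 Å too short. The guess that the forming bond would be the longer of the two did not hold.

How far has each bond come? A convention is needed for that: charges are IAO charges and bond orders are Wiberg bond orders in the IAO basis, at B3LYP-D3(BJ)/def2-SVP. On this scale C7-O9 stands at 41% of its change in bond order at the transition state, and C1-O9 stands at 68% of its change in bond order. The bridging oxygen is worth a glance too: the analysis shows O9 with a charge of -0.57 e at the reactant end of the path and O9 with a charge of -0.75 e at the transition state. Averaging gives you the place of the saddle point on the path: on average the two forming and breaking bonds stand at 54% of their change in bond order. As to that place, the blind forecast that the transition state would be central holds: the transition state is central.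

What is left is the height. One more convention applies here: unless something else is named, an energy here is an electronic energy at ωB97M-V/def2-TZVP on geometries from B3LYP-D3(BJ)/def2-SVP in the gas phase, and a barrier is counted from the minimum at the reactant end of the path. Two other levels come before the one you want. At the geometry's own level you get a 49.2 kcal/mol barrier in electronic energy above the minimum at the reactant end of the path at B3LYP-D3(BJ)/def2-SVP in the gas phase. A second functional yields a 55.4 kcal/mol barrier in electronic energy above the minimum at the reactant end of the path at M06-2X/def2-TZVP//B3LYP-D3(BJ)/def2-SVP in the gas phase. The third functional brings you a 51.6 kcal/mol barrier in electronic energy above the minimum at the reactant end of the path at ωB97M-V/def2-TZVP//B3LYP-D3(BJ)/def2-SVP in the gas phase. On the height, then: the blind forecast of 38.0 kcal/mol for the barrier in electronic energy above the minimum at the reactant end of the path at ωB97M-V/def2-TZVP//B3LYP-D3(BJ)/def2-SVP in the gas phase was 13.6 kcal/mol too low.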